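How high is the barrier in this step? That is your question, and the answer begins at the drawing. `CC1(C)Oc2ccc([CH:5]=[O:3])cc2[C@@H](n2ccccc2=O)[C@@H]1O.[IrH+:1]<-1<-2<-3<-4<-5([N:4](CC[NH2:6]5)S(=O)(C)=O)<-[c]5([c]1(C)[c-]2(C)[c]3([c]54C)C)C>>CC1(C)Oc2ccc([CH2:5][OH:3])cc2[C@@H](n2ccccc2=O)[C@@H]1O.[Ir+:1]<-1<-2<-3<-45([NH:6]CC[N:4]5S(=O)(=O)C)<-[c]5([c-]1(C)[c]4([c]3([c]52C)C)C)C`. The step is the reduction of a carbonyl group by an iridium hydride and the amine bound beside it. In the organic partner, C5 and O3 form an aldehyde on a benzene ring, and that ring is fused to an oxygen ring bearing two methyl groups, a hydroxyl group and a pyridone attached through its nitrogen. Geometries and energies were produced by OrbMol v2, which is a neural network potential. Now read the metal partner. In the starting complex Ir1 bears pentamethylcyclopentadienyl and a mesylated ethylenediamine. H1 stands on Ir1 as the hydride, H6 stands on N6, and the sulfonyl group stays on N4. As drawn, C5-H1 and O3-H6 form while Ir1-H1 and N6-H6 break.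

The drawing leaves some questions open. What charge does the metal partner carry? The charges drawn on the metal and on its ring cancel, and the complex is neutral. Do the partners stay together or part? The two molecules make up one complex at the start and at the end. On which side of the metal does the aldehyde lie? The aromatic ring on C5 points away from the ring ligand of Ir1, and the opposite arrangement was not computed. How far have the hydrogens travelled at the saddle point? At the saddle point the hydride lies nearer to carbon than to the metal but still bridges both, and the proton is on the move.

Take H1 first. In the starting form Ir1-H1 is 1.59 Å, at the top of the barrier 1.85 Å. C5-H1 is 1.24 Å at the top of the barrier and 1.10 Å in the final form. At the top of the barrier the angle Ir1-H1-C5 comes to 153°. Then follow H6. N6-H6 is 1.02 Å in the starting form and 1.20 Å at the top of the barrier. In the final form O3-H6 reads 0.98 Å. The saddle-point length of O3-H6 is left out, as the method fixes it less well. The carbonyl group comes next. At the top of the barrier O3-C5 comes to 1.32 Å; it is 1.22 Å in the starting form and 1.41 Å in the final form. The metal keeps both nitrogens throughout. Ir1-N6 moves from 2.15 Å through 2.09 Å at the top of the barrier to 1.97 Å. Ir1-N4 reads 2.09 Å at the top of the barrier, against 2.12 Å in the starting form and 2.01 Å in the final form.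

Now turn to the energies. OrbMol v2 approximates ωB97M-V/def2-TZVPD; a small network trained at this level on similar steps corrected the electronic energies. Electronic energies include no zero-point energy, and a hydrogen moves in this step. Gas-phase electronic energy is meant, counted from the starting minimum. The answer to your question is a saddle point 19.5 kcal/mol above the start. The start is one located arrangement of the partners, in one conformer, which need not be the lowest. Counted from the start, the final form is 3.7 kcal/mol higher. That leaves 15.8 kcal/mol for the reverse step.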